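I start at the reactant end of the path, with the step as drawn: `N#C[C:3]1=[C:2](C#N)[C@@H:7]2[CH2:9][CH2:6][C@H:11]1[CH:4]=[C:8]2c1c(F)c(F)c(F)c(F)c1F>>N#C[c:3]1[c:2](C#N)[cH:7][c:8](-c2c(F)c(F)c(F)c(F)c2F)[cH:4][cH:11]1.[CH2:9]=[CH2:6]`.

The step drawn here, read from left to right, is a retro-Diels-Alder loss of an alkene from a bicyclooctadiene to an arene.

I read the left side atom by atom. C7 and C11 are the two bridgeheads, each carrying one hydrogen. Three bridges run between them. One bridge is C2 and C3, joined by a double bond, each with a cyano group. One is C8 and C4, also joined by a double bond, with the pentafluorophenyl group on C8. The third is C9 and C6, two methylene carbons joined by a single bond. C7 holds C2, C8 and C9. C11 holds C3, C4 and C6. I am sure of that, so now the right side. C9 and C6 have left as the alkene. C2, C3, C11, C4, C8 and C7 stand in the arene ring, which keeps both cyano groups and the pentafluorophenyl group. So two bonds break: C7-C9 and C11-C6. C6-C9 rises to a double bond.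

That fixes what must happen. It leaves open how it happens, and for that I need the calculation. The level is B3LYP-D3(BJ)/def2-SVP in the gas phase and the energies are given in electronic energy, unless something else is named; a barrier is counted from the minimum at the reactant end of the path. The bond orders are of Wiberg's kind, in the IAO basis and the charges are IAO charges.

I look at C7-C9 and C11-C6. At 3% of the stretch of the path in which the bonds change the electronic energy at B3LYP-D3(BJ)/def2-SVP in the gas phase is 7.5 kcal/mol above the minimum at the reactant end of the path, with C7-C9 at 1.68 Å (bond order 0.90), C11-C6 at 1.71 Å (0.88).

Now the top of the climb. Where does the transition state lie? The transition state comes at 46% of the stretch of the path in which the bonds change. Judged by how far the bond changes have come, the transition state is central. The climb comes out as a barrier of 31.1 kcal/mol in electronic energy above the minimum at the reactant end of the path at B3LYP-D3(BJ)/def2-SVP in the gas phase. Beside that stands a barrier of 36.9 kcal/mol in electronic energy above the minimum at the reactant end of the path at ωB97M-V/def2-TZVP//B3LYP-D3(BJ)/def2-SVP in the gas phase.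

Next, the two breaking bonds. Which of C11-C6 and C7-C9 has come further at the transition state? C11-C6 and C7-C9 are about equally far along at the transition state. Do they change together or one after the other? Along the path C11-C6 and C7-C9 change together. Along the path the bonds change in one stage. Where along the stretch does each bond reach the middle of its change? C7-C9 reaches half of its change at 45% of the stretch of the path in which the bonds change, and C11-C6 reaches half of its change at 43% of that stretch.

I turn to C7-C9 and C11-C6 again. At 50% of the stretch of the path in which the bonds change the electronic energy at B3LYP-D3(BJ)/def2-SVP in the gas phase is 30.8 kcal/mol above the minimum at the reactant end of the path, with C7-C9 at 2.15 Å (bond order 0.40), C11-C6 at 2.18 Å (0.38).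

The point at 50% of that stretch is not the path's end: its energy stands 30.2 kcal/mol above the minimum at the product end of the path. The calculation gives a reaction energy in electronic energy between the minima at the two ends of the path at B3LYP-D3(BJ)/def2-SVP in the gas phase that comes to 0.6 kcal/mol.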